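What sits at the reacting atoms in `C[C@@H:5]1[CH:7]=[C:9](c2ccco2)[CH2:1][C:6]1=[O:8]>>C/[CH:5]=[CH:7]/[C:9](c1ccco1)=[CH2:1].[C-:6]#[O+:8]`? As drawn, from left to right, this step is a cheletropic loss of carbon monoxide from a cyclic ketone to a diene.

C6 is the ketone carbon, double-bonded to O8, and its two ring neighbours are C5 and C1. C5 carries a methyl group and one hydrogen and is a stereocentre as drawn. C1 is a methylene carbon. C9, bonded to C1, carries a furan ring, attached through the furan carbon next to the furan oxygen. C7 carries one hydrogen.

What is the ring? C5, C7, C9, C1 and C6 form a five-membered ring, with its carbon-carbon double bond between C7 and C9.

Which bonds break? Two do: C5-C6 and C1-C6. C6 leaves with O8 as carbon monoxide, and C6-O8, double in the ketone, is drawn triple in that molecule.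

How are the four remaining chain carbons bonded? C5-C7 rises to a double bond, drawn trans, and C9-C1 rises to a double bond. C7-C9 drops to a single bond. C5 is no stereocentre in the diene, and C1 is its methylene end.

Each barrier stands above the reactant at its lowest located minimum; a solvent model enters by single points alone, on the geometries optimised in the gas phase; the barriers told here are electronic energies, all at B3LYP-D3(BJ)/def2-SVP. This step's barrier stands at 54.1 kcal/mol in a conductor-like polarizable continuum model of acetonitrile and at 55.4 kcal/mol in the SMD (solvation model based on density) continuum model of acetonitrile; that makes a shift of +1.3 kcal/mol. Looking at all 453 counted steps of this class, the same change of model shifts the barrier by +1.3 kcal/mol in the median, and by +1.0 kcal/mol to +2.1 kcal/mol in eight of ten; this step is one of the counted; it lies within that span. If a further step of this class is in question, add 1.3 kcal/mol to the value in the conductor-like model of acetonitrile, and the result estimates that step's barrier in the SMD model of acetonitrile, in most cases within 0.8 kcal/mol, the span's greatest distance from the median; that margin is on the change of model alone; more than half of the median shift is margin here (0.8 kcal/mol of 1.3 kcal/mol): the direction carries to a further step, the size much less so. Put to this step, the rule gives 54.1 kcal/mol plus 1.3 kcal/mol, or 55.4 kcal/mol: to the tenth the barrier computed in the SMD model of acetonitrile; without the 1.3 kcal/mol of the rule the gap is 1.3 kcal/mol.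

How often such an estimate holds was counted on some computed cases of the class; for further cases it may hold less often.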